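`F/[CH:5]=[CH:9]/[CH:4]=[CH2:8].O=C(C(F)(F)F)[C:2]1=[CH:1]CCC1`

At the saddle point the ring of reacting atoms has six members, C8, C4, C9, C5, C1 and C2, and they come from this step: `F/[CH:5]=[CH:9]/[CH:4]=[CH2:8].O=C(C(F)(F)F)[C:2]1=[CH:1]CCC1>>O=C(C(F)(F)F)[C@:2]12CCC[C@H:1]1[C@H:5](F)[CH:9]=[CH:4][CH2:8]2`. On the left stand the open chain `[CH2:8]=[CH:4]/[CH:9]=[CH:5]/F`, with fluorine on C5, and the five-membered ring `O=C([C:2]1=[CH:1]CCC1)C(F)(F)F`, whose C2 carries a carbonyl group with a trifluoromethyl group on it. Reading the drawing, C8-C2 forms and C5-C1 forms, which makes two new bonds. C4-C9 rises to a double bond, while C8-C4, C9-C5 and C2-C1 each drop to a single bond. The product is a six-membered ring fused to the five-membered ring along C1-C2, with fluorine still on C5 and the carbonyl group still on C2.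

As drawn, from left to right, this step is a Diels-Alder reaction. The group on the reacting carbon of the ring sits under the diene's two inner atoms, and the ring that holds the reacting double bond points away from them.

The saddle point and the minima on both sides were optimised at B3LYP-D3(BJ)/def2-SVP, and every other level here is a single point on those geometries. How high is the barrier over the two starting molecules, and how far does that number differ from level to level? What does the reaction energy come to at each level?

Unless something else is named, an energy here is an electronic energy at B3LYP-D3(BJ)/def2-SVP in the gas phase and a barrier is counted from the separated molecules. For the optimised structures, the calculation gives a barrier of 8.8 kcal/mol in electronic energy above the separated molecules at B3LYP-D3(BJ)/def2-SVP in the gas phase. Across the whole step there is a reaction energy that comes to -38.3 kcal/mol in electronic energy between the separate, relaxed molecules of the two sides at B3LYP-D3(BJ)/def2-SVP in the gas phase.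

The first single point changes both functional and basis set, and it yields a barrier of 11.2 kcal/mol in electronic energy above the separated molecules at M06-2X/6-31G(d)//B3LYP-D3(BJ)/def2-SVP in the gas phase. For the whole step it yields a reaction energy that comes to -44.9 kcal/mol in electronic energy between the separate, relaxed molecules of the two sides at M06-2X/6-31G(d)//B3LYP-D3(BJ)/def2-SVP in the gas phase. In electronic energy in the gas phase, the change from B3LYP-D3(BJ)/def2-SVP to M06-2X/6-31G(d)//B3LYP-D3(BJ)/def2-SVP raises the barrier, counted from the separated molecules, by 2.4 kcal/mol.

The next single point changes the basis set alone, and here the step has a barrier of 15.8 kcal/mol in electronic energy above the separated molecules at M06-2X/def2-TZVP//B3LYP-D3(BJ)/def2-SVP in the gas phase. Beside that barrier stands a reaction energy that comes to -37.8 kcal/mol in electronic energy between the separate, relaxed molecules of the two sides at M06-2X/def2-TZVP//B3LYP-D3(BJ)/def2-SVP in the gas phase. In electronic energy in the gas phase, the change from B3LYP-D3(BJ)/def2-SVP to M06-2X/def2-TZVP//B3LYP-D3(BJ)/def2-SVP raises the barrier, counted from the separated molecules, by 7.0 kcal/mol.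

The last single point keeps that basis set and changes the functional. This calculation returns a barrier of 16.2 kcal/mol in electronic energy above the separated molecules at ωB97M-V/def2-TZVP//B3LYP-D3(BJ)/def2-SVP in the gas phase. Over the whole step it returns a reaction energy that comes to -40.8 kcal/mol in electronic energy between the separate, relaxed molecules of the two sides at ωB97M-V/def2-TZVP//B3LYP-D3(BJ)/def2-SVP in the gas phase. In electronic energy in the gas phase, the change from B3LYP-D3(BJ)/def2-SVP to ωB97M-V/def2-TZVP//B3LYP-D3(BJ)/def2-SVP raises the barrier, counted from the separated molecules, by 7.4 kcal/mol.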